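Bonds to make and break in `CC(=O)O[C:2]1=[CH:7][CH2:4][N:8]=[N:5][CH2:9]1>>CC(=O)O[C:2]([CH:7]=[CH2:4])=[CH2:9].[N:8]#[N:5]`: C4-N8 and C9-N5 break, while C4-C7 and C2-C9 have to become double bonds. As drawn, from left to right, this step is a retro-Diels-Alder loss of dinitrogen from a 3,6-dihydropyridazine to a diene. The reactant is a six-membered ring of four carbons and two neighbouring nitrogens, with an acetate ester group attached to one ring carbon through its single-bonded oxygen. The far side of that ester is a carbonyl carbon bearing a methyl group. In the ring, C2 carries the ester oxygen and is joined by a double bond to C7, which bears one hydrogen. C4 and C9 are methylene carbons: C4 is bonded to C7 and N8, C9 to C2 and N5. N8 and N5 share a double bond. The product side holds two separate molecules. One is dinitrogen, with N8 and N5 joined by a triple bond. The other is the diene, an open chain of four carbons running C4, C7, C2, C9, with the ester oxygen on C2 and a methylene group at each end. C7-C2 drops to a single bond, the link between the two double bonds of the chain.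

By reaction energy is meant the difference between the separate, relaxed molecules of the two sides; only the level of the energy changes: the geometries are those of B3LYP-D3(BJ)/def2-SVP; all energies are electronic energies in the gas phase. This step's reaction energy reads -36.7 kcal/mol at M06-2X/def2-TZVP and -35.7 kcal/mol at ωB97M-V/def2-TZVP: a shift of +1.0 kcal/mol. Within the class, over 345 counted steps, shifts run from +0.6 kcal/mol to +1.8 kcal/mol in eight cases of ten, with a median of +1.1 kcal/mol; among those counted, this step lies inside that span. On a further step of the class, add 1.1 kcal/mol to the value at M06-2X/def2-TZVP, and the result estimates its reaction energy at ωB97M-V/def2-TZVP, give or take 0.7 kcal/mol (how far the span above reaches from its median); the margin tells how well the one level can stand in for the other in this class, not how accurate either is. This step by the rule: -36.7 kcal/mol plus 1.1 kcal/mol comes to -35.6 kcal/mol, where ωB97M-V/def2-TZVP gives -35.7 kcal/mol, 0.1 kcal/mol away, inside the margin.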